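For `[H]/[N:2]=[CH:8]/NC(=O)NC>>CNC(=O)N[C-:8]=[NH2+:2]`, with N2-H8 to be made and C8-H8 to be broken, what is the barrier of this step, how is it corrected, and what margin belongs on a further step of its class?

The steps of one class all share one pattern of changing bonds between the same elements; in this step a hydrogen-nitrogen bond forms and a carbon-hydrogen bond breaks; the members are steps that start from one molecule, taken from two public data sets and computed anew. In the steps of one class the same bonds change and the same ones share an atom; the members have at most 9 non-hydrogen atoms.

The reactant is one uncharged open chain: a urea with a methyl group on one nitrogen and the imine carbon C8 on the other. Each of these two urea nitrogens carries one hydrogen. C8 bears H8 and is joined by a double bond to N2, and N2 carries one unnamed hydrogen of its own. H8 is the atom that the two changing bonds share: it leaves C8 and attaches to N2, the neighbouring atom across the double bond. At the saddle point the reacting atoms N2, C8 and H8 form a ring of three atoms. The product `CNC(=O)N[C-:8]=[NH2+:2]` is new at two atoms: N2 now bears two hydrogens and a formal positive charge, and C8 bears no hydrogen and a formal negative charge, with the urea nitrogen as its one other substituent. The two formal charges stand on adjacent atoms, so the product as a whole carries no net charge.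

B3LYP-D3(BJ)/def2-SVP for energies, geometries and harmonic frequencies alike, an ideal gas at 298.15 K and 1 atm; in this class one molecule passes through the saddle point, and barriers count from the minimum at the reactant end of the path. Zero-point energy, thermal enthalpy and entropy all change on the way up; the first two changes, and minus the temperature times the third, make the electronic barrier a free energy of activation. For this step the calculation gives 82.5 kcal/mol in electronic energy and 78.8 kcal/mol in free energy: its correction is -3.7 kcal/mol. A lone molecule gives up neither its translation nor much of its rotation on the way up, so the entropy term stays small: -0.2 kcal/mol. -3.7 kcal/mol is the median correction over 197 of the class's steps, and -4.4 kcal/mol to -3.0 kcal/mol holds four in five of them; the step told here lies inside that range. A margin of 0.7 kcal/mol around the electronic barrier less 3.7 kcal/mol took in at least four in five of these steps: keep it for a further step. Here: 78.8 kcal/mol with the median correction, 78.8 kcal/mol by the calculation: 0.0 kcal/mol apart, inside the margin.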